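`C[c:1]1[cH:7][cH:2][nH][c:6]1O`

The bonds to deal with are C6-C2, C6-C1, C1-C7 and C2-C7, all in `C[c:1]1[cH:7][cH:2][nH][c:6]1O>>C[C:1]1=[CH:7][CH:2]2N[C:6]12O`. A carbon-carbon bond forms, an aromatic carbon-carbon bond becomes a double bond, two aromatic carbon-carbon bonds become single bonds and two aromatic carbon-nitrogen bonds become single bonds: this step and the other members of its class, steps that start from one molecule, taken from two public data sets and computed anew, share this pattern of bonds. The class takes in which changing bonds share an atom and leaves out all else in a structure; in size the members go up to 9 non-hydrogen atoms.

On the page the reactant is a simple substituted pyrrole: a five-membered ring made of one nitrogen, which carries a hydrogen, and the four carbons C6, C1, C7 and C2. C6 sits next to the nitrogen and carries a hydroxy group. C1, its carbon neighbour, carries a methyl group. C7 and C2 carry one hydrogen each, and C2 closes the ring back to the nitrogen. C6 and C2 are both bonded to the nitrogen, but they have no bond to each other.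

This is a one-molecule job, with nothing to add or take away. C6-C2 forms, straight across the ring. C6-C1 drops to a single bond, C2-C7 drops to a single bond, and C1-C7 rises to a double bond.

The new C6-C2 bond is shared by two rings in the product: a three-membered ring closed by the nitrogen, and a four-membered all-carbon ring that holds the double bond. C6 now bears the hydroxy oxygen, the nitrogen, C1 and C2. C2 now bears its hydrogen, the nitrogen, C7 and C6.

B3LYP-D3(BJ)/def2-SVP for energies, geometries and harmonic frequencies alike, an ideal gas at 298.15 K and 1 atm; in this class one molecule passes through the saddle point, and barriers count from the minimum at the reactant end of the path. A free energy of activation holds more than the electronic barrier: the changes in zero-point energy and thermal enthalpy, and the entropy change times minus the temperature. For this step the calculation gives 99.4 kcal/mol in electronic energy and 97.6 kcal/mol in free energy: its correction is -1.8 kcal/mol. Among 58 steps of this class the correction runs from -2.8 kcal/mol to -0.9 kcal/mol in four cases of five, with -1.8 kcal/mol as its median; the step told here lies inside that range. With only the electronic barrier of a further step in hand: take off 1.8 kcal/mol, keep 1.0 kcal/mol as margin; at least four of five counted steps lay inside. 99.4 kcal/mol less 1.8 kcal/mol leaves 97.6 kcal/mol; computed: 97.6 kcal/mol; the gap, 0.0 kcal/mol, lies inside the margin.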